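Which bonds have to be made and broken in `C=[C:9]([CH:7]=O)/[C:5](C)=[N:4]/O>>C=[C:9]=[C:5](C)[N:4](O)[CH:7]=O`? C7-N4 has to form and C9-C7 has to break. In the same step, C5-N4 drops to a single bond and C5-C9 rises to a double bond. A class means here the same pattern of bonds that form, break or change their order, between the same elements; its members are steps of two public data sets, computed anew.

What is the reactant? It is an open-chain oxime that also carries an aldehyde, and no ring is drawn in it. C9 is an alkene carbon with three partners: a terminal methylene carbon joined by a double bond, the formyl carbon C7, and C5. C7 bears one hydrogen and a doubly bonded oxygen. C5 is the oxime carbon. It bears a methyl group, and it is joined to C9 by a single bond and to N4 by a double bond. N4 bears a hydroxyl group.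

How are the two atoms of the new bond related in the reactant? C7 and N4 stand at the two ends of the chain C7, C9, C5, N4, which runs through three bonds. The formyl group is attached at one end of this chain and has to reach the nitrogen at the other end. At the saddle point, the reacting atoms form a ring of four atoms.

What is new in the product? The formyl group now stands on N4, which bears three single bonds: to C5, to the hydroxyl oxygen and to C7. C9 now carries two double bonds, one to the methylene carbon and one to C5, and this makes the product an allene with an amide nitrogen on C5.

Barriers from the minimum at the reactant end of the path, in electronic energy, in the gas phase, on geometries optimised at B3LYP-D3(BJ)/def2-SVP.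

The barrier of this step: 57.2 kcal/mol at M06-2X/def2-TZVP; 57.5 kcal/mol at ωB97M-V/def2-TZVP; the move, +0.3 kcal/mol. That move has a median of -0.1 kcal/mol in its class (282 steps computed alike) and runs from -0.8 kcal/mol to +1.0 kcal/mol in eight of ten: this step lies inside that span. Between M06-2X/def2-TZVP and ωB97M-V/def2-TZVP the class's median move is small, -0.1 kcal/mol: on a next step of this class computed alike it is the allowance that counts: 1.1 kcal/mol around the barrier at M06-2X/def2-TZVP with the median added, as in eight of ten or more of these steps. On this step itself 57.2 kcal/mol with the median added gives 57.1 kcal/mol, 0.4 kcal/mol from the 57.5 kcal/mol at ωB97M-V/def2-TZVP: within that allowance; with nothing added the two barriers lie 0.3 kcal/mol apart; this step is one of the 282 steps counted.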